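Which bonds have to be made and which broken in `Fc1cc(F)cc([C:2]2=[CH:5][C@@H:8]([SiH3:4])[CH:3]=[CH:7]2)c1>>Fc1cc(F)cc([C:2]2=[CH:7][C@H:3]([SiH3:4])[CH:8]=[CH:5]2)c1`? Si4-C3 forms and Si4-C8 breaks. These are the two bonds made or broken, and both belong to the one silicon atom, Si4. As drawn, from left to right, this step is a [1,5]-sigmatropic shift of a silyl group around a cyclopentadiene ring.

What is each molecule? The reactant is a cyclopentadiene ring of five carbon atoms. Its one saturated ring atom is C8, which carries the silyl group and one hydrogen. The other four ring atoms make up the diene: a double bond joins C2 to C5, a second joins C3 to C7, and a single bond links C7 to C2. The product has the same ring and the same substituents, but there the saturated ring atom is C3, which now holds the silyl group and one hydrogen.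

What must the ring bonds do to get from one to the other? C8-C5 rises to a double bond, and C7-C2 rises to a double bond. C3-C7 drops to a single bond, and C2-C5 drops to a single bond. C8 and C3 are ring neighbours in both structures, and the silyl group moves by one position around the ring, from C8 to C3.

What stands on and next to the reacting atoms? C8 and C3 each keep one hydrogen throughout, and the silyl group, with its three hydrogens, is the only other substituent that either of them ever holds. Their outer ring neighbours, C5 on the side of C8 and C7 on the side of C3, each carry one hydrogen as well.

Where is the remaining substituent? C2 bears a phenyl ring with two fluorine atoms, both meta to the bond that joins this ring to C2. C2 is bonded to both C5 and C7, which places the difluorophenyl group two bonds from C8 and two bonds from C3.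

How are the two ends of the step related? Without their labels, the two structures differ only in the stereo mark at the carbon that holds the silyl group: they are mirror images of each other.

Energies are electronic, at B3LYP-D3(BJ)/def2-SVP in the gas phase, counted from the minimum at the reactant end of the path; how far a bond has come means the share made of its change in Wiberg bond order between the path's two ends. 14.1 kcal/mol is the barrier, -0.1 kcal/mol the reaction energy. At the saddle point Si4-C3 measures 2.16 Å (bond order 0.42) and Si4-C8 measures 2.16 Å (bond order 0.42).

On the mean the two forming and breaking bonds have come 50% of their way at the saddle point; the 152 steps of its class computed alike show a median of 51%, eight of ten between 49% and 54%: this step lies at the lower edge of that span, within a point of its end. Halved at the median of their reaction energies, +1.4 kcal/mol, these steps show a median of 50% at the saddle points of the half with the lower reaction energies and of 52% in the other half: in this class the bonds have come less far at the saddle points of the steps with the lower reaction energies; this step is of the half with the lower reaction energies. Three classes, computed alike and ordered by their median reaction energies, each with that median and, behind it, the median of how far the bonds have come at its saddle points: 78 steps of the kind a Diels-Alder reaction with an alkyne as the dienophile: -54.9 kcal/mol, 29%; 434 steps of the kind a 1,3-dipolar cycloaddition of an azide to an alkene: -21.0 kcal/mol, 35%; this step's own class, 152 steps: +1.4 kcal/mol, 51%. Eight of ten or more of the steps of this step's class keep within 3 points of its median; allow for as much on a next step of the class; less far the lower that next step's reaction energy.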